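`O=[S@@:3]1[O:1][CH2:5][CH:9]=[CH:4][C@H:7]1c1ccoc1>>O=[S:3]=[O:1].c1cc(/[CH:7]=[CH:4]/[CH:9]=[CH2:5])co1`

`COC[C@@H:7]1[CH:4]=[CH:9][CH2:5][O:1][S@:3]1=O>>COC/[CH:7]=[CH:4]/[CH:9]=[CH2:5].O=[S:3]=[O:1]`

Read from left to right, both reactions drawn here are of one class: each is a retro-hetero-Diels-Alder loss of sulfur dioxide from a sultine to a diene.

In both the 3-furyl member and the methoxymethyl member, the reactant holds a six-membered ring built from S3, O1, C5, C9, C4 and C7. S3 carries one further oxygen, doubly bonded and outside the ring; O1 links S3 to the methylene carbon C5; C9 and C4 share the ring's double bond; and C7 closes the ring back to S3. Two bonds break in each reaction: C7-S3 and C5-O1. Neither reaction joins atoms that were apart in the reactant. As drawn, C7-C4 rises to a double bond, C9-C5 rises to a double bond, C4-C9 drops to a single bond and O1-S3 rises to a double bond. The one group that is changed sits directly on C7, an atom that loses a bond. In the 3-furyl member it is the 3-furyl group, a five-membered ring with one oxygen; in the methoxymethyl member it is a methylene carbon bearing a methoxy group. The products are sulfur dioxide, which holds S3, O1 and the outer oxygen, and an open-chain diene running through C7, C4, C9 and C5, with the changed group on C7 and the C7-C4 double bond drawn trans.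

Electronic energy and the level B3LYP-D3(BJ)/def2-SVP apply to every barrier here; the geometries come from the gas phase for both media; both members' barriers are counted from the reactant at its lowest located minimum; gaps of 1.0 kcal/mol or less are left uncalled.

In the gas phase the barrier is 17.6 kcal/mol for the 3-furyl member and 20.7 kcal/mol for the methoxymethyl member, a gap of 3.1 kcal/mol with the 3-furyl member as the lower.

In a conductor-like polarizable continuum model of toluene one finds a barrier of 17.8 kcal/mol for the 3-furyl member and of 20.6 kcal/mol for the methoxymethyl member; the 3-furyl member's is the lower by 2.8 kcal/mol.

The 3-furyl member's barrier moves by +0.2 kcal/mol from the gas phase to the conductor-like model of toluene, the methoxymethyl member's by -0.1 kcal/mol: the gap (the methoxymethyl member's barrier less the 3-furyl member's) goes from +3.1 kcal/mol to +2.8 kcal/mol and so moves by 0.3 kcal/mol.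

Among 240 counted pairs that 221 reactions of the class form, a single barrier moves by a median of 0.3 kcal/mol, the gap of a pair by a median of 0.2 kcal/mol, signs left aside; eight of ten gaps stay within 0.4 kcal/mol; of the 117 pairs whose gap is called in the gas phase, the order in the conductor-like model of toluene is the same in 112, the reverse in none and too close to call in 5; this pair is among those counted.

When a further pair of the class is taken up, the gap in the conductor-like model of toluene is estimated as the gap in the gas phase, plus or minus 0.4 kcal/mol in eight cases of ten; a barrier by itself moves by 0.3 kcal/mol in the median, more than a gap (0.2 kcal/mol) but less than twice as far; what is counted is what the change of medium does to a pair's gap, not the error of the continuum model.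

This pair's gap moves by 0.3 kcal/mol, within the allowance of 0.4 kcal/mol; and the order stands: the lower barrier is the 3-furyl member's in the gas phase and in the conductor-like model of toluene.

How often such an estimate holds was counted on some computed cases of the class; for further cases it may hold less often.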